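`C[C:5](C)(/[CH:6]=[CH:2]/c1ccccn1)[O:4][C:1]#[N:9]`

C5 carries two methyl groups and the oxygen O4, and O4 in turn carries the cyano group, whose carbon is C1 and whose nitrogen is N9. C5 is also joined to C6, and C6 is tied by a double bond to C2. C2 bears a pyridine ring, attached next to the ring nitrogen. The reaction as drawn is `C[C:5](C)(/[CH:6]=[CH:2]/c1ccccn1)[O:4][C:1]#[N:9]>>C[C:5](C)=[CH:6][C@@H:2](c1ccccn1)[N:9]=[C:1]=[O:4]`. As drawn, from left to right, this step is a [3,3]-sigmatropic rearrangement of an allylic cyanate or thiocyanate to an isocyanate or isothiocyanate. Read the two sides against each other: N9-C2 forms, O4-C5 breaks, C6-C2 drops to a single bond, and C5-C6 rises to a double bond. C1-O4 rises to a double bond as well, and C1-N9 drops from a triple to a double bond.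

What might one suspect from these drawings alone? The forecaster reasoned that the isocyanate should be much more stable than the cyanate ester, so the transition state should sit on the reactant side and should count as early. It reasoned that a tertiary allylic C5 would comfortably carry positive character as O4 departs. N9-C2 was thought to lag behind that departure, so O4-C5 should change first. The forecaster expected one continuous stage through a single saddle, with no intermediate. The forecaster judged the cyanate linkage weak and expected tertiary substitution at C5 to lower the barrier further.

Here the level is B3LYP-D3(BJ)/def2-SVP in the gas phase, energies are told in electronic energy and a barrier is measured from the minimum at the reactant end of the path, save where something else is named. Charges are IAO charges and bond orders are Wiberg bond orders in the IAO basis. How far apart are N9 and C2 on the way up, and how far O4 and C5? At 25% of the stretch of the path in which the bonds change, the electronic energy at B3LYP-D3(BJ)/def2-SVP in the gas phase is 8.9 kcal/mol above the minimum at the reactant end of the path, with N9-C2 at 2.65 Å (bond order 0.09), O4-C5 at 2.05 Å (0.31). Where, then, does the transition state lie? The transition state lies at 31% of the stretch of the path in which the bonds change. What do N9-C2 and O4-C5 measure at that point? At 31% of the stretch of the path in which the bonds change, the electronic energy at B3LYP-D3(BJ)/def2-SVP in the gas phase is 9.2 kcal/mol above the minimum at the reactant end of the path, with N9-C2 at 2.58 Å (bond order 0.13), O4-C5 at 2.16 Å (0.24). How much of the change in those two bonds has happened by then? The blind forecast that the transition state would be early does not hold: the two forming and breaking bonds have made 41% of their change in bond order at the transition state, on average: by that measure (under 40% early, over 60% late) it is central; where it lies on the way, in per cent of the stretch, is another measure.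

How high is this saddle? The calculation gives a barrier that comes to 15.4 kcal/mol in electronic energy above the minimum at the reactant end of the path at ωB97M-V/def2-TZVP//B3LYP-D3(BJ)/def2-SVP in the gas phase. The path itself carries a barrier that comes to 9.2 kcal/mol in electronic energy above the minimum at the reactant end of the path at B3LYP-D3(BJ)/def2-SVP in the gas phase. The blind forecast of 22.0 kcal/mol for the barrier in electronic energy above the minimum at the reactant end of the path at B3LYP-D3(BJ)/def2-SVP in the gas phase came out 12.8 kcal/mol too high.

Do O4-C5 and N9-C2 change together or one after the other? The blind forecast that O4-C5 would change before N9-C2 along the path holds: along the path N9-C2 lags behind O4-C5. Bond by bond, O4-C5 has made half of its change by 19% of the stretch of the path in which the bonds change, and N9-C2 has made half of its change by 68% of that stretch. Does the path stop at an intermediate between O4-C5 breaking and N9-C2 forming? The blind forecast that the path would run in one stage holds: the path runs in one stage.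

What is left of O4-C5 at the far side, and how short is N9-C2 there? At 98% of the stretch of the path in which the bonds change, the electronic energy at B3LYP-D3(BJ)/def2-SVP in the gas phase is 14.4 kcal/mol below the minimum at the reactant end of the path, with N9-C2 at 1.51 Å (bond order 0.88), O4-C5 at 2.95 Å (0.00). The point at 98% of that stretch is not the path's end: its energy stands 10.3 kcal/mol above the minimum at the product end of the path. The calculation closes with a -24.7 kcal/mol reaction energy in electronic energy between the minima at the two ends of the path at B3LYP-D3(BJ)/def2-SVP in the gas phase.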